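What stands at the reactant end, where every bond is still as drawn? One partner is `C[C-:8]=[N+:4]=[C:5](C)N`. In it C8 bears a methyl group and a formal negative charge, N4 bears a formal positive charge and is drawn with a double bond to each of its carbon neighbours, and C5 bears a methyl group and an amino group. The other partner is `C#[CH:9]`, where C9 is one end of a triple bond and holds H9. The product is `C#[C:9][C:5](C)(N)/[N:4]=[CH:8]/C`.

What has to happen can be read off by setting the two ends side by side. C9-H9 breaks. C8-H9 forms, so the hydrogen passes from the alkyne carbon to the charged carbon. C5-C9 forms, so the ethynyl group ends up on the carbon that holds the amino group. C5-N4 drops to a single bond. The atoms C8, N4, C5, C9 and H9 make a ring of five atoms at the transition state.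

A drawing settles nothing beyond that list, and several things have to be known. How high is the top of the path? Where on the path does it lie? Does the hydrogen leave C9 while it arrives at C8, or does one event wait for the other? And where does the new carbon-carbon bond stand at the points we can inspect?

Two conventions are needed to make any number readable. On the bonding side, bond orders are Wiberg bond orders in the IAO basis and charges are IAO charges. On the energy side, what follows is electronic energy at B3LYP-D3(BJ)/def2-SVP in the gas phase wherever nothing else is named, with each barrier counted from the complex of the two partners.

How high, then? The calculation gives a 12.3 kcal/mol barrier in electronic energy above the complex of the two partners at B3LYP-D3(BJ)/def2-SVP in the gas phase. Is that figure tied to one method? A second treatment on the same geometries gives a 14.1 kcal/mol barrier in electronic energy above the complex of the two partners at ωB97M-V/def2-TZVP//B3LYP-D3(BJ)/def2-SVP in the gas phase.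

Where is the top? According to the calculation, the transition state lies at 46% of the stretch of the path in which the bonds change.

The next thing to inspect is the hydrogen itself, a short way past the top: how it is shared between its two carbons, and what distance separates C5 and C9 there. The calculation finds that at 49% of the stretch of the path in which the bonds change the electronic energy at B3LYP-D3(BJ)/def2-SVP in the gas phase is 10.6 kcal/mol above the complex of the two partners, with C8-H9 at 1.30 Å (bond order 0.59), C5-C9 at 2.34 Å (0.27), C9-H9 at 1.48 Å (0.36).

That is one point only, and a sceptic wants the transfer followed over the whole path. On the two bonds to the hydrogen the calculation finds that along the path C8-H9 and C9-H9 change together.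

How is the path built overall? The calculation finds that the path has a single stage.

What remains to look at is the product end. There the questions are whether H9 has settled on C8, what is left between it and C9, and what length the bond from C5 to the ethynyl carbon has reached. The calculation finds that at 98% of the stretch of the path in which the bonds change the electronic energy at B3LYP-D3(BJ)/def2-SVP in the gas phase is -27.0 kcal/mol above the complex of the two partners, with C8-H9 at 1.11 Å (bond order 0.90), C5-C9 at 1.71 Å (0.87), C9-H9 at 2.16 Å (0.03).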